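`CO[B:2](OC)[CH2:3][C:1]#[CH:5].C1COC([CH:6]=[O:7])O1`

Two methoxy groups sit on the boron atom B2 of `CO[B:2](OC)[CH2:3][C:1]#[CH:5]`, and the methylene carbon C3 bound to B2 stands next to C1, one end of the triple bond whose terminal carbon is C5. The other reactant, `C1COC([CH:6]=[O:7])O1`, is an aldehyde; its carbonyl carbon C6, doubly bonded to O7, carries a dioxolane ring. That ring has five members, two of them oxygen atoms. The step as drawn is `CO[B:2](OC)[CH2:3][C:1]#[CH:5].C1COC([CH:6]=[O:7])O1>>CO[B:2](OC)[O:7][C@@H:6](C1OCCO1)[CH:5]=[C:1]=[CH2:3]`. The step drawn here, read from left to right, is a propargylboration of an aldehyde, in which the far end of the triple bond takes the carbonyl carbon over a ring of six. The product side holds a single molecule, `CO[B:2](OC)[O:7][C@@H:6](C1OCCO1)[CH:5]=[C:1]=[CH2:3]`. Two bonds are new on that side: C5-C6 joins the terminal alkyne carbon to the former carbonyl carbon, and B2-O7 joins boron to the former carbonyl oxygen. One bond is gone: C3-B2 breaks, which detaches the boron atom from the three-carbon chain of C3, C1 and C5. In that chain C1-C3 rises to a double bond and the triple bond C5-C1 becomes a double bond, which leaves an allene with C1 at its centre and C3 as its methylene end. O7-C6 drops to a single bond, and O7 now links C6 to boron, which bears three oxygen atoms as a borate ester. C6 has become a stereocentre, drawn in one configuration, and it bears the allene at C5. The two reaction energies told here are taken between the separate, relaxed molecules of the two sides, as the product side's energy less the reactant side's; the class is one in which two molecules become one; energies, geometries and harmonic frequencies alike come from B3LYP-D3(BJ)/def2-SVP, gas phase; each species counts as an ideal gas at 1 atm, 298.15 K. The correction of this step is +15.8 kcal/mol: its reaction energy is -54.3 kcal/mol in electronic energy and -38.5 kcal/mol in free energy. The entropy term alone comes to +12.9 kcal/mol: the product is one molecule where two moved and turned freely, and that motion is now vibration; the rest of the correction, +2.9 kcal/mol, is zero-point energy and thermal enthalpy. Over all 22,021 computed steps in which two molecules become one, whatever their class, none larger than 28 non-hydrogen atoms, the middle one of the corrections is +18.1 kcal/mol; four in five stay between +16.1 kcal/mol and +19.7 kcal/mol; where no class is known, add 18.1 kcal/mol to the electronic reaction energy and keep a margin of 2.0 kcal/mol. That margin comes from the classes counted, most of them cycloadditions, and does not hold for every class: many steps that join two molecules add only about 15 kcal/mol. Set apart as this class, 34 counted steps show a median correction of +15.9 kcal/mol, with +14.8 kcal/mol to +16.7 kcal/mol for four in five; the step told here stands inside that range. On a further step of the class the estimate of the reaction energy in free energy is its electronic reaction energy plus 15.9 kcal/mol, give or take 1.1 kcal/mol, that range's farthest reach from its median; what the margin covers is the correction's spread, not the error of a reaction energy. Worked on this step, the rule by the count of molecules gives -36.2 kcal/mol; computed: -38.5 kcal/mol; 2.3 kcal/mol apart, outside the count's margin of 2.0 kcal/mol. The class's rule on this step: -54.3 kcal/mol plus 15.9 kcal/mol gives -38.4 kcal/mol, 0.1 kcal/mol from the computed -38.5 kcal/mol, inside the class's margin of 1.1 kcal/mol; the nearer estimate is the class's.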